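How high is the barrier for `c1cc([C@@H]2CCCCn3c2nc(Nc2ccc(c(OC)c2)-n2c[c:1]([Cl:8])nc2)n3)ccc1F.C[S-:5]>>N(c1cc(OC)c(cc1)-n1c[c:1]([S:5]C)nc1)c1nc2n(CCCC[C@H]2c2ccc(F)cc2)n1.[Cl-:8]`, and how long are the two changing bonds at the transition state?

The forecaster's first thought was that this ring would be poorly suited to attack at C1. What happens here is an attack of an anion on a halogen-bearing aromatic carbon. Let us read the drawing before going further. The substrate has a five-membered ring with two nitrogens, and chlorine sits on its carbon C1. One of those nitrogens carries a benzene ring with a methoxy group. The methanethiolate brings its negatively charged sulfur S5. Between the two sides, C1-S5 forms and C1-Cl8 breaks, and chloride leaves.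

Now back to the forecaster, who saw only these structures. The forecaster reasoned that the ring would be electron-rich. It reasoned that attack at C1 would push the ring's electron pair onto the neighbouring carbon. The forecaster thought that the negative charge could not rest on the nearby nitrogen. The aryl group was expected to give only inductive help. The forecaster judged that thiolate would be a well-stabilised anion and, mistakenly, no strong nucleophile, when it is in fact a strong one. No stable addition intermediate was expected, and the forecaster pictured one concerted displacement.

For the barrier, the forecaster reasoned that attraction between the anion and this large, polarizable substrate would offset part of the cost. It argued that the ring would lose much of its stabilisation at the transition state, and that bringing two species together would add a further charge. The forecaster concluded that the barrier would be high. For the geometry, both C1-S5 and C1-Cl8 were expected to be clearly stretched, with the transition state fairly central.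

Let us turn to the energies. On these, counting starts at the separate molecules, with gas-phase free energy (Grimme's treatment of low modes, 1 atm and 298 K), except where stated. OrbMol v2 (a neural network potential) supplied the coordinates and energies.

The calculation shows a barrier of 31.3 kcal/mol. The blind guess of 32.0 kcal/mol for the barrier turned out 0.7 kcal/mol too high. The barrier rests on one starting conformer.

The overall step comes with a reaction energy that comes to -29.4 kcal/mol between the separate, relaxed molecules of the two sides.

Next we can look at the bonds themselves. Here, charges and Wiberg bond orders were computed with GFN2-xTB. The saddle point has C1-S5 with a bond order of 0.43 at the saddle and C1-Cl8 with a bond order of 0.85.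

Now the lengths, sulfur first. The computed structures have C1-S5 measuring 1.75 Å at the product end, next to C1-S5 measuring 2.24 Å at the saddle point. The guess of 2.15 Å for C1-S5 lay 0.09 Å too short.

On the chlorine side, the computation returns C1-Cl8 measuring 1.73 Å at the path's reactant end, next to C1-Cl8 measuring 1.84 Å at the saddle point. The forecast of 2.20 Å for C1-Cl8 came out 0.36 Å too long. The potential stands in for ωB97M-V in def2-TZVPD. To match DFT on like steps, the energy of the saddle point was lowered by three tenths of a kcal/mol.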